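`[CH:5]#[N+:2][O-:7].CC(C)N(C)[C:1]#[N:6]`

The bonds to make are C5-N6 and O7-C1, and the triple bonds to reduce are C5-N2 and N6-C1, in the reaction `[CH:5]#[N+:2][O-:7].CC(C)N(C)[C:1]#[N:6]>>CC(C)N(C)[c:1]1[o:7][n:2][cH:5][n:6]1`.

The step drawn here, read from left to right, is a 1,3-dipolar cycloaddition of a nitrile oxide to a nitrile.

What does the nitrile oxide bring? The nitrile oxide `[CH:5]#[N+:2][O-:7]` is a chain of three heavy atoms. C5 bears one hydrogen and is joined to N2 by a triple bond. N2 carries a formal positive charge and is joined by a single bond to O7, which carries a formal negative charge.

What does the nitrile bring? The nitrile `CC(C)N(C)[C:1]#[N:6]` has its triple bond between C1 and N6. N6 is the end atom of the chain and bears no substituent. C1 bears an amine nitrogen, and that nitrogen carries a methyl group and an isopropyl group.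

Which atom meets which? The carbon end of the nitrile oxide meets the nitrogen end of the nitrile: C5-N6 forms. The oxygen end of the nitrile oxide meets the carbon of the nitrile: O7-C1 forms. Neither molecule loses an atom, and no bond is marked as broken in the drawn change.

What becomes of the two triple bonds and of the bond to oxygen? With the ring drawn in alternating bonds, C5-N2 drops to a double bond and N6-C1 drops to a double bond. N2-O7 is drawn as a single bond in the reactant and in the product.

What is new in the product? The product `CC(C)N(C)[c:1]1[o:7][n:2][cH:5][n:6]1` has a five-membered ring of C1, O7, N2, C5 and N6, with no formal charge on any atom. C5 bears its hydrogen, C1 bears the amine nitrogen with its methyl and isopropyl groups, and N2, O7 and N6 bear no substituent outside the ring.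

Both barriers count from the separated molecules, at B3LYP-D3(BJ)/def2-SVP in the gas phase, with geometries and harmonic frequencies of that level; in this class two molecules meet at the saddle point. Added here is the change in zero-point energy, the energy that a molecule's vibrations keep even at absolute zero. 10.4 kcal/mol in electronic energy, 11.6 kcal/mol with zero-point energy: a correction of +1.2 kcal/mol. 56 reactions of the class are counted: their median correction is +0.7 kcal/mol, and four of five run from +0.4 kcal/mol to +1.2 kcal/mol. Adding 0.7 kcal/mol to the electronic barrier of each of these reactions gave the one with zero-point energy to within 0.5 kcal/mol in at least four cases in five: the margin to keep. This reaction's own sum, 11.1 kcal/mol, misses the computed 11.6 kcal/mol by 0.5 kcal/mol: inside the margin.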